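The ring of atoms in which the bonds change is where I start with this reaction, `CC[N+:1](=[CH2:3])[O-:5].O=C(C(F)(F)F)[CH:7]=[CH2:4]>>CC[N:1]1[CH2:3][C@@H:7](C(=O)C(F)(F)F)[CH2:4][O:5]1`: at the transition state it holds five atoms, N1, C3, C7, C4 and O5. Its shape is endo, and the ketone carbonyl is s-cis to the reacting C7-C4 double bond.

On the left stands a nitrone, `[CH2:3]=[N+:1]([O-:5])CC`. Its nitrogen, N1, carries an ethyl group and a formal positive charge. O5 is bonded to N1 and carries a formal negative charge, and C3 is a methylene end, double-bonded to N1. So C3, N1 and O5 are the part of the ring that the nitrone brings.

The other partner, `[CH2:4]=[CH:7]C(=O)C(F)(F)F`, brings the remaining two atoms, C7 and C4, joined by a double bond. C4 is a methylene end with only hydrogens on it. C7 bears one hydrogen and the ketone carbonyl, and that carbonyl carries the trifluoromethyl group. The ketone takes no part in the bond changes as drawn: it comes through to the product intact.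

Now follow the ends of each partner. The nitrone carbon joins the alkene carbon that bears the ketone, and the nitrone oxygen joins the methylene end of the alkene. The formal charges on nitrogen and oxygen are gone in the product, `CC[N:1]1[CH2:3][C@@H:7](C(=O)C(F)(F)F)[CH2:4][O:5]1`. That product is a saturated five-membered ring of one nitrogen, one oxygen and three carbons, with N1 and O5 bonded to each other and the ethyl group still on N1. The ketone stands on C7, between the ring methylenes C3 and C4, and C7 is the one stereocentre, drawn with a single configuration.

How high is this step?

Each number in a solvent rests on single points at the gas-phase geometries, in electronic energy at B3LYP-D3(BJ)/def2-SVP, and is set against the gas phase; the barrier is counted from the complex of the two partners; up to 0.5 kcal/mol counts as about the same. For this ring closure the calculation finds a barrier of 6.8 kcal/mol in the gas phase. For acetonitrile, the conductor-like model lowers the barrier by 0.5 kcal/mol; SMD lowers it by 0.9 kcal/mol: the first counts as about the same as in the gas phase. For toluene, the conductor-like model lowers the barrier by 0.3 kcal/mol; SMD lowers it by 0.3 kcal/mol: both count as about the same as in the gas phase. Between the two solvents in the conductor-like model the barrier differs by 0.2 kcal/mol, which counts as about the same. By charge is meant the IAO charge. The labelled atoms are N1, C3 and O5 of the nitrone and C7 and C4 of the vinyl ketone: at them C3-C7 forms, O5-C4 forms, C3-N1 drops to a single bond and C7-C4 drops to a single bond. Signs aside, the labelled atoms bear 0.32 e less charge at the transition state than at the reactant end of the path. In every 100 steps computed alike whose labelled atoms bear over 0.10 e less charge, signs aside, at the transition state, acetonitrile in the conductor-like model lowers the barrier in 31, raises it in 33 and leaves it about the same in 36: this step belongs to the 36 with about the same barrier; in SMD acetonitrile lowers this step's barrier.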